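Question: for the addition of `C=C/C=C\Cl` to `O=C/C=C/Cl`, what barrier does each of three levels of theory give when all of them use the same set of optimised geometries?

Read the drawn structures to begin with. In `Cl/[CH:2]=[CH:8]\[CH:9]=[CH2:4]` the four carbons C2, C8, C9 and C4 form a chain of alternating double and single bonds; C2 bears a chlorine, and C4 is an unsubstituted methylene end. In `O=C/[CH:6]=[CH:7]/Cl` the double bond lies between C6 and C7; C6 bears the aldehyde group, and C7 bears a chlorine. The product `O=C[C@H:6]1[CH2:4][CH:9]=[CH:8][C@H:2](Cl)[C@@H:7]1Cl` is a six-membered carbocycle in which the two chlorine-bearing carbons are neighbours.

Two bonds form, C4-C6 and C2-C7. C4-C9, C8-C2 and C6-C7 each drop to a single bond, and C9-C8 rises to a double bond. At the saddle point the reacting atoms make up a ring of six atoms, the approach is endo, and the four-carbon chain is s-cis. This saddle point and the minima on both sides of it were optimised at B3LYP-D3(BJ)/def2-SVP in the gas phase; the two remaining levels are single points on those structures.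

How high is the barrier at each level? How does the reaction energy come out at each? By how much does each single-point level differ from the level of the geometries?

A convention comes before the energies: energies are given in electronic energy at B3LYP-D3(BJ)/def2-SVP in the gas phase, unless something else is named, and a barrier is counted from the separated molecules.

For the barriers, on the geometries optimised at B3LYP-D3(BJ)/def2-SVP, the saddle point's and those of the minima on both sides, the barrier in electronic energy above the separated molecules in the gas phase comes to 18.2 kcal/mol at B3LYP-D3(BJ)/def2-SVP, 31.0 kcal/mol at B3LYP/6-31G(d) and 21.6 kcal/mol at M06-2X/6-31G(d).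

Now the reaction energies. The level of the geometries yields a -43.6 kcal/mol reaction energy in electronic energy between the separate, relaxed molecules of the two sides at B3LYP-D3(BJ)/def2-SVP in the gas phase. The second level in the series yields a -33.5 kcal/mol reaction energy in electronic energy between the separate, relaxed molecules of the two sides at B3LYP/6-31G(d)//B3LYP-D3(BJ)/def2-SVP in the gas phase. The third yields a -49.3 kcal/mol reaction energy in electronic energy between the separate, relaxed molecules of the two sides at M06-2X/6-31G(d)//B3LYP-D3(BJ)/def2-SVP in the gas phase.

The shifts of the barrier remain, in the same order of levels. For the second level, going from B3LYP-D3(BJ)/def2-SVP to B3LYP/6-31G(d)//B3LYP-D3(BJ)/def2-SVP, in electronic energy in the gas phase, raises the barrier, counted from the separated molecules, by 12.8 kcal/mol. For the third, going from B3LYP-D3(BJ)/def2-SVP to M06-2X/6-31G(d)//B3LYP-D3(BJ)/def2-SVP, in electronic energy in the gas phase, raises the barrier, counted from the separated molecules, by 3.4 kcal/mol.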